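Which bonds change when these two molecules meet, and how far is the barrier of such a step corrected?

Start from the drawing and the groups at its reacting atoms: `C/[N:1]=[CH:8]\O.C=[CH:4][N:5](C)C>>C=[CH:4][N:1](C)[C@H:8](O)[N:5](C)C`. Sorted by what happens to the bonds, this step stands with steps that start from two molecules, from a public data set, recomputed at one level, in which likewise two carbon-nitrogen bonds form, a carbon-nitrogen bond breaks and a carbon-nitrogen double bond becomes a single bond. Of a structure only the changing bonds, and which of them have an atom in common, decide on membership; 10 non-hydrogen atoms is the largest member's size.

Take the molecule with the double bond to nitrogen. It is an imidic acid: N1 carries a methyl group and is double-bonded to C8, and C8 carries a hydroxyl group and one hydrogen. The other molecule is an enamine: N5 carries two methyl groups and is bonded to C4, and C4 carries one hydrogen and is double-bonded to a methylene end. The reacting atoms are N1 and C8 in one molecule, N5 and C4 in the other. In the same step N5-C8 forms, C4-N1 forms, N5-C4 breaks, and C8-N1 drops to a single bond. At the saddle point N1, C8, N5 and C4 form a ring of four atoms. In the product, C8 now bears a hydrogen, the hydroxyl group, N1 and N5, and it is drawn with one configuration. N1 bears its methyl group, C8 and C4. N5 bears its two methyl groups and C8. C4 bears N1 in place of N5.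

The two barriers told here count from the separated molecules; in this class two molecules meet at the saddle point; all at B3LYP-D3(BJ)/def2-SVP in the gas phase, the geometries and harmonic frequencies too. At absolute zero the vibrations still hold energy, the zero-point energy; its change up to the saddle point corrects the electronic barrier. This step's barrier is 53.8 kcal/mol in electronic energy and 54.9 kcal/mol with zero-point energy: a correction of +1.1 kcal/mol. +1.2 kcal/mol is the median correction over 102 of the class's steps, and +0.1 kcal/mol to +1.9 kcal/mol holds four in five of them; the step told here lies inside that range. With only the electronic barrier of a further step in hand: add 1.2 kcal/mol, keep 1.1 kcal/mol as margin; at least four of five counted steps lay inside. Here: 55.0 kcal/mol by the sum, 54.9 kcal/mol by the calculation: 0.1 kcal/mol apart, inside the margin.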